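`C=C/[CH:9]=[N+:1](/C)[O-:8].C[C:6]#[C:5]C`

C9 carries one hydrogen and a vinyl group, N1 next to it carries a methyl group and the formal positive charge, and O8 on N1 carries the formal negative charge. In the other partner, C5 and C6 are joined by a triple bond, and each of them bears one methyl group. The reaction as drawn is `C=C/[CH:9]=[N+:1](/C)[O-:8].C[C:6]#[C:5]C>>C=C[C@@H:9]1[N:1](C)[O:8][C:5](C)=[C:6]1C`. As drawn, from left to right, this step is a 1,3-dipolar cycloaddition of a nitrone to an alkyne. C9-C6 forms and O8-C5 forms, so a ring of five atoms closes through C9, N1, O8, C5 and C6. C9-N1 drops to a single bond, and C6-C5 drops to a double bond.

How high is the saddle point between these two ends of the path? And how many numbers can stand for that height, once the kind of energy and the starting point of the count are allowed to vary? Unless the sentence names something else, read every energy as electronic energy at ωB97M-V/def2-TZVP on geometries from B3LYP-D3(BJ)/def2-SVP in the gas phase and every barrier as measured from the separated molecules. On this footing the calculation arrives at a 16.5 kcal/mol barrier in electronic energy above the separated molecules at ωB97M-V/def2-TZVP//B3LYP-D3(BJ)/def2-SVP in the gas phase. The next kind of energy carries the zero-point vibrations, and there the step shows a 17.8 kcal/mol barrier in electronic energy with zero-point energy above the separated molecules at ωB97M-V/def2-TZVP//B3LYP-D3(BJ)/def2-SVP in the gas phase. The enthalpy of activation is the difference in enthalpy between the transition state and the reactants at a given temperature and constant pressure. For this step the computed value is a 16.9 kcal/mol barrier in enthalpy above the separated molecules at ωB97M-V/def2-TZVP//B3LYP-D3(BJ)/def2-SVP in the gas phase. Free energy enters next, with every mode harmonic, and the step has a 30.3 kcal/mol barrier in free energy (harmonic, 1 atm) above the separated molecules at ωB97M-V/def2-TZVP//B3LYP-D3(BJ)/def2-SVP in the gas phase. The treatment of the low modes after Grimme brings a 30.0 kcal/mol barrier in free energy (low modes after Grimme, 1 atm) above the separated molecules at ωB97M-V/def2-TZVP//B3LYP-D3(BJ)/def2-SVP in the gas phase. What remains is the standard state. The harmonic treatment at the molar standard state yields a 28.4 kcal/mol barrier in free energy (harmonic, 1 M) above the separated molecules at ωB97M-V/def2-TZVP//B3LYP-D3(BJ)/def2-SVP in the gas phase. The Grimme treatment at the molar standard state yields a 28.1 kcal/mol barrier in free energy (low modes after Grimme, 1 M) above the separated molecules at ωB97M-V/def2-TZVP//B3LYP-D3(BJ)/def2-SVP in the gas phase.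

All of these values count from the separated molecules. The path also has a minimum at its reactant end, where the two partners form a complex, and this minimum offers a second zero. From that zero the saddle point stands at a 21.7 kcal/mol barrier in electronic energy above the complex of the two partners at ωB97M-V/def2-TZVP//B3LYP-D3(BJ)/def2-SVP in the gas phase. The final kind of energy of the series, taken from the same zero, gives a 23.9 kcal/mol barrier in free energy (low modes after Grimme, 1 M) above the complex of the two partners at ωB97M-V/def2-TZVP//B3LYP-D3(BJ)/def2-SVP in the gas phase. How far apart do the two zeros lie? Counted from the complex of the two partners the barrier in electronic energy at B3LYP-D3(BJ)/def2-SVP in the gas phase is 7.1 kcal/mol higher than counted from the separated molecules. One caution: in a basis of this size each partner borrows the other's basis functions once the two are close, which lowers the complex and the transition state by a few kcal/mol against the separated molecules (basis-set superposition).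

Where does the step lead? The path ends at `C=C[C@H:9]1[C:6](C)=[C:5](C)[O:8][N:1]1C`, whose ring holds a double bond between C5 and C6, with a methyl group on each, and whose C9 still bears the vinyl group. The step has a reaction energy of -39.6 kcal/mol in electronic energy between the minima at the two ends of the path at ωB97M-V/def2-TZVP//B3LYP-D3(BJ)/def2-SVP in the gas phase. The path shows a reaction energy of -33.6 kcal/mol in electronic energy between the minima at the two ends of the path at B3LYP-D3(BJ)/def2-SVP in the gas phase.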